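Which bonds change in `C[B:2](C)[CH2:3]/[CH:1]=[CH:9]\c1ccccc1F>>C[B:2](C)[C@@H:9](c1ccccc1F)[CH:1]=[CH2:3]`, and what can I take from it to a further step of the same kind?

The step drawn here, read from left to right, is a 1,3-borotropic shift of an allylboron compound.

Start with the groups at the reacting atoms. In the reactant, B2 carries two methyl groups and the methylene carbon C3. C3 is bonded to C1, and C1 is joined by a double bond to C9, with C3 and the ring on C9 drawn cis. C9 holds one hydrogen and a benzene ring, and that ring has a fluorine on the carbon next to the one bonded to C9.

The product is an isomer of the reactant. In it, B2 carries the two methyl groups and C9, while C3 is the methylene end of a vinyl group on C9. C9 now has four different neighbours: B2, C1, the fluorinated ring and its hydrogen, and the drawing fixes its configuration. B2-C9 is the new bond, and B2-C3 is lost. C3-C1 rises to a double bond, and C1-C9 drops to a single bond.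

Only the level of the energy changes: the geometries are those of B3LYP-D3(BJ)/def2-SVP; all energies are electronic energies in the gas phase; a reaction energy is the difference between the reactant and the product, each at its lowest located minimum. The reaction energy of this step is 3.8 kcal/mol at B3LYP/def2-SVP, 2.6 kcal/mol at B3LYP-D3(BJ)/def2-SVP: a shift of -1.2 kcal/mol. In this class, with 211 steps counted, the shift has its median at -1.9 kcal/mol; -2.9 kcal/mol to -0.8 kcal/mol holds eight of ten; this step, one of those counted, lies inside that span. For a further step in this class, take 1.9 kcal/mol off the value at B3LYP/def2-SVP, and the result estimates its reaction energy at B3LYP-D3(BJ)/def2-SVP; the margin is 1.1 kcal/mol (how far the span above reaches from its median); it is the shift's spread that the margin measures: how near either level comes to the true value is another matter. Applied to this step, the rule turns 3.8 kcal/mol into 1.9 kcal/mol (less 1.9 kcal/mol); the value computed at B3LYP-D3(BJ)/def2-SVP is 2.6 kcal/mol, 0.7 kcal/mol away, inside the margin.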